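`C[C:4]#[N+:6][CH-:9]/[C:3](C)=[C:1](/Br)[CH3:10]`

H10-C4 has to form and H10-C10 has to break in `C[C:4]#[N+:6][CH-:9]/[C:3](C)=[C:1](/Br)[CH3:10]>>C/[CH:4]=[N:6]/[CH:9]=[C:3](/C)[C:1](Br)=[CH2:10]`. As drawn, from left to right, this step is a [1,6] shift of hydrogen from a methyl group, cis to the dipole on the far carbon of the vinyl group, to the nitrile carbon of a C-vinyl nitrile ylide, giving a 2-azatriene.

I read the atoms off the drawing. C10 is a methyl carbon on C1, and C1 also carries the bromine. C1 is double-bonded to C3, which carries a methyl group and is joined to C9. C9 bears the formal negative charge and is bonded to N6, which bears the formal positive charge. N6 has a triple bond to C4, and C4 carries the other methyl group. H10 has to travel from C10 to C4.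

The chain between them changes as well. C10-C1 rises to a double bond, C3-C9 rises to a double bond, C1-C3 drops to a single bond, and C4-N6 drops from a triple to a double bond.

How long are the two bonds to H10 at the transition state? The saddle point has H10-C4 at 1.44 Å and H10-C10 at 1.30 Å at the transition state. I set these beside H10-C10 measuring 1.11 Å at the reactant end of the path and H10-C4 measuring 1.11 Å at the product end of the path.

Now I need a measure of progress. By bond order is meant the Wiberg bond order in the IAO basis, by charge the IAO charge, at B3LYP-D3(BJ)/def2-SVP. Which of the two bonds to H10 has come further? H10-C4 stands at 41% of its change in bond order at the transition state, and H10-C10 stands at 42% of its change in bond order. At the transition state, H10-C10 and H10-C4 are about equally far along.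

What about the chain? At the transition state I find C10-C1 with a bond order of 1.26 at the transition state, C3-C9 with a bond order of 1.28 and C1-C3 with a bond order of 1.49. Beside them stands N6-C9 with a bond order of 1.41.

Does H10 change its charge in transit? I find 0.14 e on H10 at the reactant end of the path and 0.13 e on H10 at the transition state.

Where on the path does this point lie? The saddle point is central, and the path runs in one stage.

How high is the climb? I fix the convention now: unless something else is named, barriers are counted from the reactant at its lowest located minimum and given in electronic energy, in the gas phase, at PBE0-D3(BJ)/def2-TZVP//B3LYP-D3(BJ)/def2-SVP. For this hydrogen shift the calculation gives a barrier that comes to 11.2 kcal/mol above the reactant at its lowest located minimum, in electronic energy at PBE0-D3(BJ)/def2-TZVP//B3LYP-D3(BJ)/def2-SVP in the gas phase.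

Where does the step end? It closes with a reaction energy of -20.4 kcal/mol between the reactant and the product, each at its lowest located minimum, in electronic energy at PBE0-D3(BJ)/def2-TZVP//B3LYP-D3(BJ)/def2-SVP in the gas phase.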